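`CCC[C@H:3]([C:6]#[CH:5])[O:8][S:2]C`

The ring of atoms in which the bonds change has five members at the saddle point, C3, C6, C5, S2 and O8, and the reaction as drawn is `CCC[C@H:3]([C:6]#[CH:5])[O:8][S:2]C>>CCC[CH:3]=[C:6]=[CH:5][S@@:2](C)=[O:8]`. The step drawn here, read from left to right, is a [2,3]-sigmatropic rearrangement of a propargylic sulfenate to an allenyl sulfoxide.

The reactant `CCC[C@H:3]([C:6]#[CH:5])[O:8][S:2]C` is an open-chain molecule with no ring in it. C3 is its stereocentre, drawn with a defined configuration: it bears one hydrogen, a propyl chain, the alkyne carbon C6 and the oxygen O8. C6 carries no hydrogen and is triply bonded to C5, the terminal alkyne carbon, which bears one hydrogen. O8 has two neighbours, C3 and S2. S2 also has two, O8 and a methyl group, and no charge is drawn on it. The propyl chain and the methyl group take no part in the bond changes: each stays on its atom from left to right.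

Five bonds are involved. C5-S2 forms, between two atoms that are not directly linked in the reactant. C3-O8 breaks, which leaves O8 attached to sulfur alone. The other three change order as drawn: C6-C3 rises to a double bond, O8-S2 rises to a double bond, and C5-C6, drawn triple in the reactant, is drawn double in the product.

What is new in the product `CCC[CH:3]=[C:6]=[CH:5][S@@:2](C)=[O:8]` is the allene unit, a chain of three carbons joined by two double bonds, with C6 in the middle. C3 bears its hydrogen and the propyl chain; C5 bears its hydrogen and S2. S2 now has three neighbours: C5, the methyl group and the doubly bonded O8. C3 has lost the configuration mark it carried in the reactant, and S2 now carries one.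

Both barriers count from the reactant at its lowest located minimum, at B3LYP-D3(BJ)/def2-SVP in the gas phase, with geometries and harmonic frequencies of that level; in this class one molecule passes through the saddle point. Zero-point energy is what a molecule's vibrations keep at absolute zero; a barrier takes in its change from starting point to saddle point. The barrier goes from 21.4 kcal/mol in electronic energy to 20.2 kcal/mol with zero-point energy: by -1.2 kcal/mol. Over 66 counted reactions of the class: a median of -1.5 kcal/mol, -1.8 kcal/mol to -1.3 kcal/mol for four in five. For a further reaction of the class: its electronic barrier less 1.5 kcal/mol, margin 0.3 kcal/mol: enough in at least four of five counted reactions. For this reaction the median correction gives 19.9 kcal/mol, the computed barrier 20.2 kcal/mol: a gap of 0.3 kcal/mol, inside the margin.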